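Bonds to make and break, labels as drawn: `CC(=O)[N-:1][N+:2](C)=[CH2:5].CNC(=O)[CH:8]=[CH2:4]>>CNC(=O)[C@@H:8]1[N:1](C(C)=O)[N:2](C)[CH2:5][CH2:4]1`. As drawn, from left to right, this step is a 1,3-dipolar cycloaddition of an azomethine imine to an alkene. C5-C4 forms and N1-C8 forms; these two are the new bonds on the product side. C5-N2 drops to a single bond, and C4-C8 drops to a single bond, so no link between labelled atoms is gone outright. Left side, the azomethine imine `[CH2:5]=[N+:2](C)[N-:1]C(C)=O`: a chain of C5, N2 and N1, with C5 a methylene end doubly bonded to N2. N2 carries the formal plus charge and a methyl group. N1 carries the formal minus charge and an acetyl group. The alkene `[CH2:4]=[CH:8]C(=O)NC` has C4 as its methylene end, and C8 holds one hydrogen and the methylcarbamoyl group. Right side, the product `CNC(=O)[C@H:8]1[CH2:4][CH2:5][N:2](C)[N:1]1C(C)=O` is a neutral, saturated five-membered ring with two neighbouring nitrogens. N1 ends up with three single bonds: to N2, to C8 and to the acetyl carbon. N2 ends up with three single bonds as well: to N1, to C5 and to its methyl carbon. C8 is a stereocentre here, with N1 and C4 as its ring neighbours, and C5 and C4 are adjacent methylene groups. One set of geometries, optimised at B3LYP-D3(BJ)/def2-SVP, serves both levels; by reaction energy is meant the difference between the separate, relaxed molecules of the two sides; electronic energies in the gas phase are used throughout. This step's reaction energy reads -55.3 kcal/mol at B3LYP-D3(BJ)/def2-SVP and -55.6 kcal/mol at ωB97M-V/def2-TZVP: the reaction energy shifts by -0.3 kcal/mol. For this class (238 counted steps), the median shift is -1.9 kcal/mol, with eight of ten between -2.9 kcal/mol and -0.7 kcal/mol; this step, one of those counted, lies over that span. With a further step of this class in hand, the class's rule gives that step's reaction energy at ωB97M-V/def2-TZVP as the one at B3LYP-D3(BJ)/def2-SVP less 1.9 kcal/mol, with a margin of 1.2 kcal/mol (how far that span reaches from its median); it is the shift's spread that the margin measures: how near either level comes to the true value is another matter. This step by the rule: -55.3 kcal/mol less 1.9 kcal/mol comes to -57.2 kcal/mol; the calculation at ωB97M-V/def2-TZVP has -55.6 kcal/mol; the two values lie 1.6 kcal/mol apart, outside the margin.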